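Which of the two new bonds is the shorter one at the transition state of this step, and how high is the barrier to reach it?

The reaction as drawn is `O(C(=O)NCc1ccc(cc1)NC(=O)c1cc([C:9]#[CH:6])ccc1N1CCCC1)Cc1cnccc1.C1C(CCCC1)[N:2]=[N+:7]=[N-:8]>>C1C([n:2]2[n:7][n:8][c:9](-c3ccc(N4CCCC4)c(C(Nc4ccc(cc4)CNC(=O)OCc4cnccc4)=O)c3)[cH:6]2)CCCC1`. Read left to right, the step is a cycloaddition of an azide to a terminal alkyne that gives the 1,4-triazole.

Which bonds have to form? Two bonds form: C6-N2 and C9-N8. No bond breaks as drawn. The product carries a new five-membered ring of two carbons and three nitrogens.

Which atoms pair up, and what do they carry? N2 bears the cyclohexyl ring and pairs with C6, the alkyne carbon that bears a hydrogen. N8 is the terminal nitrogen of the azide, with a formal negative charge, and it pairs with C9, the alkyne carbon that bears the benzene ring. That benzene ring has the pyrrolidine ring para to the alkyne and the amide group meta to it. N7, the central nitrogen, has a formal positive charge and gains no new bond partner.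

How long are the two new bonds at the saddle point? C6-N2 at the transition state, 2.10 Å, is shorter than C9-N8, 2.22 Å. The product has C6-N2 measuring 1.35 Å at the path's product end and C9-N8 measuring 1.36 Å at the product end.

How far have the bonds changed at that point? GFN2-xTB gave both the charges and the Wiberg bond orders. The two new bonds show a bond order of 0.26 for C6-N2 at the saddle and a bond order of 0.24 for C9-N8.

The reactants hold three more bonds to ask about. C6-C9 is drawn as a triple bond in the substrate, and N2-N7 and N7-N8 are drawn as double bonds in the azide. In the product all three belong to the ring. What do they look like at the saddle point? The calculation yields a bond order of 2.53 for C6-C9 at the transition state, a bond order of 1.48 for N2-N7 and a bond order of 2.09 for N7-N8.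

How high is the climb to this structure?

Values are gas-phase electronic energy, counted from the separate molecules. Both energies and geometries stem from OrbMol v2 (a neural network potential). The potential was fitted to ωB97M-V with def2-TZVPD. A small network trained on similar steps at the potential's target DFT level corrected geometries and energies alike. The step has a barrier of 16.1 kcal/mol. A single initial conformer underlies the barrier.

And where does the step finish? The two sides of the equation stand with a reaction energy of -78.9 kcal/mol between the isolated, relaxed molecules of both sides.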